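The ring of atoms in which the bonds change can be traced in the reaction as drawn, `Cl[C:6]1=[CH:2]C[CH:9]=[CH:4]1.Fc1cc(F)cc([CH:3]=[O:5])c1>>Fc1cc(F)cc([C@H:3]2[C@H:9]3C[C@H:2]([C:6](Cl)=[CH:4]3)[O:5]2)c1`. The five-membered ring of `Cl[C:6]1=[CH:2]C[CH:9]=[CH:4]1` carries chlorine on C6, and a methylene group bridges C2 and C9, the two ends of the chain C2, C6, C4, C9. In that chain C6-C2 and C9-C4 are drawn double, with C4-C6 drawn single between them. In `[O:5]=[CH:3]c1cc(F)cc(F)c1` a difluorophenyl group stands on C3, the carbon of the aldehyde group, and O5 is its oxygen. At the saddle point the reacting atoms C2, C6, C4, C9, C3 and O5 form a ring of six atoms, and the transition state is exo.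

The drawing gives the changes around this ring. C9-C3 forms, and C2-O5 forms: these are the two new bonds. C3-O5 drops to a single bond, C9-C4 drops to a single bond, and C6-C2 drops to a single bond. C4-C6 rises to a double bond. The product `Fc1cc(F)cc([C@@H:3]2[O:5][C@@H:2]3C[C@H:9]2[CH:4]=[C:6]3Cl)c1` keeps the methylene bridge between C2 and C9 and the chlorine on C6. The step drawn here, read from left to right, is a hetero-Diels-Alder reaction of a diene with a heterodienophile.

The saddle point and the minima on both sides were optimised at B3LYP-D3(BJ)/def2-SVP, the geometry's own level; each other level here is a single point on those geometries. How high is the saddle point above the separated molecules? What energy separates the two sides of the reaction? How far does each number differ from level to level?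

Unless something else is named, an energy here is an electronic energy at B3LYP-D3(BJ)/def2-SVP in the gas phase and a barrier is counted from the separated molecules. For the climb to the saddle point the calculation gives a barrier of 18.3 kcal/mol in electronic energy above the separated molecules at B3LYP-D3(BJ)/def2-SVP in the gas phase. The whole step comes to a -7.4 kcal/mol reaction energy in electronic energy between the separate, relaxed molecules of the two sides at B3LYP-D3(BJ)/def2-SVP in the gas phase.

The next level keeps the basis set and takes another functional: PBE0-D3(BJ)/def2-SVP. Its single points yield a barrier of 14.9 kcal/mol in electronic energy above the separated molecules at PBE0-D3(BJ)/def2-SVP//B3LYP-D3(BJ)/def2-SVP in the gas phase. For the whole step they yield a -16.2 kcal/mol reaction energy in electronic energy between the separate, relaxed molecules of the two sides at PBE0-D3(BJ)/def2-SVP//B3LYP-D3(BJ)/def2-SVP in the gas phase. Set against B3LYP-D3(BJ)/def2-SVP, PBE0-D3(BJ)/def2-SVP//B3LYP-D3(BJ)/def2-SVP lowers the barrier, counted from the separated molecules, by 3.4 kcal/mol; both barriers are in electronic energy in the gas phase.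

The level after that keeps this functional and takes another basis set: PBE0-D3(BJ)/def2-TZVP. Here the saddle point stands at a barrier of 17.4 kcal/mol in electronic energy above the separated molecules at PBE0-D3(BJ)/def2-TZVP//B3LYP-D3(BJ)/def2-SVP in the gas phase. The two sides are separated by a -12.1 kcal/mol reaction energy in electronic energy between the separate, relaxed molecules of the two sides at PBE0-D3(BJ)/def2-TZVP//B3LYP-D3(BJ)/def2-SVP in the gas phase. Set against B3LYP-D3(BJ)/def2-SVP, PBE0-D3(BJ)/def2-TZVP//B3LYP-D3(BJ)/def2-SVP moves the barrier, counted from the separated molecules, by 0.9 kcal/mol: the two values count as about the same; both barriers are in electronic energy in the gas phase.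

The remaining level returns to the basis set of the geometry's own level and takes a third functional: ωB97X-D/def2-SVP. The saddle point now stands at a barrier of 20.6 kcal/mol in electronic energy above the separated molecules at ωB97X-D/def2-SVP//B3LYP-D3(BJ)/def2-SVP in the gas phase. The whole step comes to a -12.8 kcal/mol reaction energy in electronic energy between the separate, relaxed molecules of the two sides at ωB97X-D/def2-SVP//B3LYP-D3(BJ)/def2-SVP in the gas phase. Set against B3LYP-D3(BJ)/def2-SVP, ωB97X-D/def2-SVP//B3LYP-D3(BJ)/def2-SVP raises the barrier, counted from the separated molecules, by 2.3 kcal/mol; both barriers are in electronic energy in the gas phase.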